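`C=[C:9](C)[O:1][NH:7]C`

Two bonds change in this step. N7-C9 forms and C9-O1 breaks. In the reactant `C=[C:9](C)[O:1][NH:7]C` the carbon C9 carries a methyl group and a methylene end, and it is joined to O1, which in turn is joined to N7. N7 bears a hydrogen and a methyl group.

What does the product look like? In `C=[C:9](C)[N@@H+:7](C)[O-:1]` C9 is attached to N7, while O1 remains on N7 and is bonded to nothing else. As drawn, N7 now has a formal positive charge and O1 a formal negative one. The whole step reads `C=[C:9](C)[O:1][NH:7]C>>C=[C:9](C)[N@@H+:7](C)[O-:1]`.

Where do the structures come from? The saddle point and the minima on both sides of it were optimised at B3LYP-D3(BJ)/def2-SVP in the gas phase. Every other level named below is an energy evaluation on those same structures.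

How are the energies to be read? As a convention, what follows is electronic energy at B3LYP-D3(BJ)/def2-SVP in the gas phase wherever nothing else is named, with each barrier counted from the minimum at the reactant end of the path.

How high does the saddle point of this migration of C9 stand above the reactant minimum, and what does each of the three levels give for it? In the calculation, the barrier in electronic energy above the minimum at the reactant end of the path in the gas phase, always with the saddle point and the minima on both sides as optimised at B3LYP-D3(BJ)/def2-SVP, comes to 55.1 kcal/mol at B3LYP-D3(BJ)/def2-SVP, 52.6 kcal/mol at M06-2X/def2-TZVP and 52.5 kcal/mol at ωB97M-V/def2-TZVP.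

Where does the product minimum lie relative to the reactant minimum? The geometry's own level yields a reaction energy in electronic energy between the minima at the two ends of the path at B3LYP-D3(BJ)/def2-SVP in the gas phase that comes to 23.3 kcal/mol. Next in the order of levels stands a reaction energy in electronic energy between the minima at the two ends of the path at M06-2X/def2-TZVP//B3LYP-D3(BJ)/def2-SVP in the gas phase that comes to 18.8 kcal/mol. The third level has a reaction energy in electronic energy between the minima at the two ends of the path at ωB97M-V/def2-TZVP//B3LYP-D3(BJ)/def2-SVP in the gas phase that comes to 19.5 kcal/mol.

What remains is the shift of the barrier against the geometry's own level, taken in the same order of levels. For the second level, going from B3LYP-D3(BJ)/def2-SVP to M06-2X/def2-TZVP//B3LYP-D3(BJ)/def2-SVP, in electronic energy in the gas phase, lowers the barrier, counted from the minimum at the reactant end of the path, by 2.5 kcal/mol. For the third level, going from B3LYP-D3(BJ)/def2-SVP to ωB97M-V/def2-TZVP//B3LYP-D3(BJ)/def2-SVP, in electronic energy in the gas phase, lowers the barrier, counted from the minimum at the reactant end of the path, by 2.6 kcal/mol.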